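`COC(=O)C[C:6]#[N+:3][S-:1].CS/[CH:4]=[CH:2]/C`

On C6 of `COC(=O)C[C:6]#[N+:3][S-:1]` sits a methylene group, and that methylene joins C6 to the carbonyl carbon of a methyl ester group. C6 has a triple bond to N3, which carries a positive formal charge, and N3 is bonded to S1, which carries a negative formal charge and nothing else. The compound is a nitrile sulfide, a three-atom chain with C6 and S1 at its ends.

What does the partner offer? In `CS/[CH:4]=[CH:2]/C` the double bond C4-C2 is drawn trans. C4 bears a methylthio group, C2 bears a methyl group, and each of the two carbons carries one hydrogen.

Which atoms join? The reaction as drawn is `COC(=O)C[C:6]#[N+:3][S-:1].CS/[CH:4]=[CH:2]/C>>COC(=O)C[C:6]1=[N:3][S:1][C@@H:2](C)[C@@H:4]1SC`. C6-C4 forms between the carbon end of the chain and the carbon with the methylthio group. S1-C2 forms between the sulfur end of the chain and the carbon with the methyl group. Two bonds form, both in the same step, and the two ends of the chain are tied to the two ends of the double bond.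

What becomes of the multiple bonds? C6-N3 is a triple bond in the reactant and a double bond in the product, and C4-C2 drops to a single bond. N3 keeps its bond to S1, and the ester arm and the methylthio group come through with their own bonds unchanged.

What ring results? C6, N3, S1, C2 and C4 make up a five-membered ring in `COC(=O)C[C:6]1=[N:3][S:1][C@@H:2](C)[C@@H:4]1SC`, and neither formal charge remains. The ester arm stands on C6 through its methylene group, the methylthio group stands on C4, and the methyl group stands on C2, the ring neighbour of S1. C2 and C4 are stereocentres as drawn, each with one hydrogen.

How high is the barrier of this step?

No structure was relaxed in a solvent: each number there rests on single points at the gas-phase geometries and is set against the gas phase; energies are electronic, at B3LYP-D3(BJ)/def2-SVP, the barrier counted from the complex of the two partners; 0.5 kcal/mol or less counts as about the same. The calculation gives the step a barrier of 15.3 kcal/mol in the gas phase.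

In acetonitrile the conductor-like model raises the barrier by 1.0 kcal/mol and SMD raises it by 1.3 kcal/mol. In toluene the conductor-like model raises the barrier by 0.5 kcal/mol and SMD raises it by 1.0 kcal/mol: the first counts as about the same as in the gas phase. In the conductor-like model the barrier comes out about the same in acetonitrile and in toluene: 0.5 kcal/mol apart.

By charge is meant the IAO charge. The labelled atoms are, as drawn, C6, N3 and S1 of the three-atom chain and C4 and C2 of the double bond; at them C6-C4 and S1-C2 form, C6-N3 drops to a double bond and C4-C2 drops to a single bond. The labelled atoms bear about as much charge, whatever its sign, at the transition state as at the reactant end of the path. Of every 100 steps computed alike whose labelled atoms bear about as much charge, signs aside, at the transition state, acetonitrile in the conductor-like model lowers the barrier in 46, leaves it about the same in 36 and raises it in 18: this step is one of the 18 with the higher barrier; in SMD acetonitrile raises this step's barrier.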